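`COC(=O)C[C:6]#[N+:8][S-:3].CC(=O)[C:7]#[CH:1]`

Look for C6-C1 and S3-C7, the two bonds to be made, in `COC(=O)C[C:6]#[N+:8][S-:3].CC(=O)[C:7]#[CH:1]>>COC(=O)C[c:6]1[n:8][s:3][c:7](C(C)=O)[cH:1]1`. As drawn, from left to right, this step is a 1,3-dipolar cycloaddition of a nitrile sulfide to an alkyne.

What are the two molecules on the left? One is `COC(=O)C[C:6]#[N+:8][S-:3]`: S3 is its terminal atom and holds the formal negative charge, N8 holds the formal positive charge, and C6 carries a methylene group that leads to a methyl ester. The other is `[CH:1]#[C:7]C(C)=O`, a terminal alkyne: C1 bears the hydrogen and C7 bears the acetyl group. Which end meets which? C1, the end with the hydrogen, bonds to C6, and C7, the end with the acetyl group, bonds to S3.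

And what has to be broken? Outright, nothing: every atom of the two molecules stands in the one molecule on the right, `COC(=O)C[c:6]1[cH:1][c:7](C(C)=O)[s:3][n:8]1`, an uncharged isothiazole with a five-membered ring of C6, N8, S3, C7 and C1. What becomes of the two triple bonds? C6-N8 is triple on the left and double in a Kekulé drawing of the ring, and the same drawing shows C1-C7, also triple on the left, as double.

The two reaction energies told here are taken between the separate, relaxed molecules of the two sides, as the product side's energy less the reactant side's; in this class two molecules become one; a single level serves throughout, B3LYP-D3(BJ)/def2-SVP in the gas phase, for geometries and harmonic frequencies too; free energies are for ideal gases at 298.15 K, each species at 1 atm. The correction of this step is +18.8 kcal/mol: its reaction energy is -89.0 kcal/mol in electronic energy and -70.2 kcal/mol in free energy. Two molecules end as one, so free motion has turned into vibration: the entropy term alone comes to +15.6 kcal/mol; zero-point energy and thermal enthalpy make up the other +3.2 kcal/mol of the correction. Taking every class together, over 22,021 computed steps in which two molecules become one, none larger than 28 non-hydrogen atoms, around a median of +18.1 kcal/mol, four in five of the corrections lie from +16.1 kcal/mol to +19.7 kcal/mol; for a similar step of a class not counted here: add 18.1 kcal/mol to its electronic reaction energy; margin 2.0 kcal/mol. That margin comes from the classes counted, most of them cycloadditions, and does not hold for every class: many steps that join two molecules add only about 15 kcal/mol. Set apart as this class, 396 counted steps show a median correction of +17.4 kcal/mol, with +15.9 kcal/mol to +19.4 kcal/mol for four in five; the step told here stands inside that range. The reaction energy in free energy of a further step of this class is estimated by its electronic reaction energy plus 17.4 kcal/mol, the margin being 2.0 kcal/mol (how far that range reaches from its median); the two margins come from how far the corrections scatter; the error of the level itself is in neither. For this step the count of molecules alone leads to -70.9 kcal/mol, the calculation to -70.2 kcal/mol: a gap of 0.7 kcal/mol, inside the count's margin of 2.0 kcal/mol. The class's rule yields -89.0 kcal/mol plus 17.4 kcal/mol, that is -71.6 kcal/mol, and leaves 1.4 kcal/mol to the computed -70.2 kcal/mol: inside the class's margin of 2.0 kcal/mol; of the two the rule by the count of molecules lands nearer.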